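The reaction `COC[C:7](=[C:9]=[O:3])[C:10](C)=[O:4].C[C:2](C(F)(F)F)=[O:8]>>COC[C:7]1=[C:10](C)[O:4][C@@:2](C)(C(F)(F)F)[O:8][C:9]1=[O:3]` brings together two molecules, and their groups stand directly on the atoms that react. In the ketene on the left, C7 carries a methoxymethyl group and two further carbons: C9, which is doubly bonded to both C7 and O3, and C10, the carbonyl carbon of an acetyl group, with O4 as its oxygen and a methyl group as its remaining substituent. C9 bears nothing apart from C7 and O3. In the ketone, C2 carries a methyl group and a trifluoromethyl group, and O8 is its carbonyl oxygen. No hydrogen sits on any of these reacting atoms.

The ketene thus offers a chain of four atoms, O4, C10, C7 and C9, with O4 and C9 at its ends. The ketone offers a pair of atoms, C2 and O8. Linking end to end gives the six-membered ring of the product, which reads C7, C10, O4, C2, O8, C9 around its circumference. Two bonds form in this step, O4-C2 and C9-O8, and no bond is drawn as broken; every other change is one of bond order. In the product, C7 and C10 share the ring's one carbon-carbon double bond and keep their methoxymethyl and methyl groups. C9 is now a ring carbonyl carbon, with O3 outside the ring and O8 inside it. C2 has become a saturated carbon with four different neighbours: O4, O8, the methyl group and the trifluoromethyl group. The product is drawn with one configuration at that carbon.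

Each number in a solvent rests on single points at the gas-phase geometries, in electronic energy at B3LYP-D3(BJ)/def2-SVP, and is set against the gas phase; the barrier is counted from the complex of the two partners; up to 0.5 kcal/mol counts as about the same. For the step that joins the ketene and the ketone, the calculation finds a barrier of 9.1 kcal/mol in the gas phase. The conductor-like model raises the barrier by 0.4 kcal/mol in acetonitrile and raises it by 0.3 kcal/mol in toluene: both count as about the same as in the gas phase. SMD raises the barrier by 0.1 kcal/mol in acetonitrile and leaves it unchanged to the tenth of a kcal/mol in toluene: both count as about the same as in the gas phase. For each solvent the two continuum models, the conductor-like one and SMD, give barriers within 0.5 kcal/mol of each other. The methoxymethyl group stands on C7 in both the ketene and the product. Charges are IAO charges. The labelled atoms are, as drawn, C7, C9 and O3 of the ketene unit, C10 and O4 of the acetyl group, and C2 and O8 of the ketone carbonyl; at them O4-C2 and C9-O8 form, C10-C7 rises to a double bond, and O4-C10, C7-C9 and C2-O8 each drop to a single bond. Signs aside, the labelled atoms bear about as much charge at the transition state as at the reactant end of the path. Take 100 steps computed alike whose labelled atoms bear about as much charge, signs aside, at the transition state: acetonitrile in the conductor-like model lowers the barrier in 46 of them, leaves it about the same in 36 and raises it in 18; this step is among the 36 with about the same barrier; in SMD acetonitrile leaves this step's barrier about the same.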